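Question: for the ring opening `C[N:4]1[O:7][CH:1]=[CH:9][NH:6]1>>C/[N:4]=[NH+:6]/[CH:9]=[CH:1]\[O-:7]`, how high is the barrier at each of the levels applied to the same set of optimised structures, and by how much does each differ from the level of the geometry?

Answer. The reactant `C[N:4]1[O:7][CH:1]=[CH:9][NH:6]1` is a ring of five atoms as drawn. N4 carries a methyl group and is bonded to both O7 and N6. N6 carries a hydrogen and is bonded to C9. C9 and C1 are joined by a double bond, and C1 is bonded to O7. In the product `C/[N:4]=[NH+:6]/[CH:9]=[CH:1]\[O-:7]` the chain is open: the N4-O7 bond breaks, and N4-N6 rises to a double bond. As drawn, O7 ends with a formal negative charge and N6, which keeps its hydrogen, with a formal positive charge. No atom leaves and no hydrogen moves, so the only bond lost is one between two heteroatoms. At the saddle point the reacting atoms form a ring of five atoms.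

The saddle point and the minima on both sides were optimised at B3LYP-D3(BJ)/def2-SVP in the gas phase; every other level is a single point on those structures. Two things are open. How high is the barrier at the level of the geometry and at each of the other levels? And what reaction energy goes with each?

On conventions, energies are given in electronic energy at B3LYP-D3(BJ)/def2-SVP in the gas phase, unless something else is named, and a barrier is counted from the minimum at the reactant end of the path. For the opening of N4-O7 the calculation finds a 0.9 kcal/mol barrier in electronic energy above the minimum at the reactant end of the path at B3LYP-D3(BJ)/def2-SVP in the gas phase. Taking the remaining levels by name, next comes a 0.9 kcal/mol barrier in electronic energy above the minimum at the reactant end of the path at B3LYP/def2-SVP//B3LYP-D3(BJ)/def2-SVP in the gas phase. The single point with the next method yields a 5.5 kcal/mol barrier in electronic energy above the minimum at the reactant end of the path at M06-2X/def2-TZVP//B3LYP-D3(BJ)/def2-SVP in the gas phase. The fourth value is a 4.6 kcal/mol barrier in electronic energy above the minimum at the reactant end of the path at ωB97M-V/def2-TZVP//B3LYP-D3(BJ)/def2-SVP in the gas phase.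

Now the energy between the two ends. The geometry's own level has a reaction energy in electronic energy between the minima at the two ends of the path at B3LYP-D3(BJ)/def2-SVP in the gas phase that comes to -29.6 kcal/mol. Beside it stands a reaction energy in electronic energy between the minima at the two ends of the path at B3LYP/def2-SVP//B3LYP-D3(BJ)/def2-SVP in the gas phase that comes to -30.4 kcal/mol. Then follows a reaction energy in electronic energy between the minima at the two ends of the path at M06-2X/def2-TZVP//B3LYP-D3(BJ)/def2-SVP in the gas phase that comes to -21.3 kcal/mol. The series closes with a reaction energy in electronic energy between the minima at the two ends of the path at ωB97M-V/def2-TZVP//B3LYP-D3(BJ)/def2-SVP in the gas phase that comes to -19.6 kcal/mol.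

Finally the shifts of the barrier, in the same order of levels. Going from B3LYP-D3(BJ)/def2-SVP to B3LYP/def2-SVP//B3LYP-D3(BJ)/def2-SVP, in electronic energy in the gas phase, moves the barrier, counted from the minimum at the reactant end of the path, by 0.0 kcal/mol, which counts as about the same. Going from B3LYP-D3(BJ)/def2-SVP to M06-2X/def2-TZVP//B3LYP-D3(BJ)/def2-SVP, in electronic energy in the gas phase, raises the barrier, counted from the minimum at the reactant end of the path, by 4.5 kcal/mol. Going from B3LYP-D3(BJ)/def2-SVP to ωB97M-V/def2-TZVP//B3LYP-D3(BJ)/def2-SVP, in electronic energy in the gas phase, raises the barrier, counted from the minimum at the reactant end of the path, by 3.7 kcal/mol.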